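Question: for the opening of `C[c:5]1[c:7](N)[c:1](=O)[c:9]1=O` to `CC(=C=O)C(N)=C=O`, how high is the barrier, how long is the breaking bond at the saddle point, and where on the path does the transition state lie?

The forecaster could see the two drawn structures, the list of bonds that change, the method and the medium. It could see no energy, no length and no bond order. The structures themselves say this much. The reactant is a ring of four carbon atoms: C5 bears a methyl group, C7 bears an amino group, and C1 and C9 each bear a carbonyl oxygen. In the labelled form the step reads `C[c:5]1[c:7](N)[c:1](=O)[c:9]1=O>>C[C:5]([C:7](N)=[C:1]=O)=[C:9]=O`. The bond C1-C9, which joins the two carbonyl carbons, breaks, and no new bond is made. In the product C7 and C5 remain joined, and each carries a cumulated carbon-oxygen unit.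

The forecaster reasoned that the amino group on C7 would feed electron density into the neighbouring carbonyl group (a mistake, as the amino group donates through C7-C5 into the far carbonyl, at C9) and across the ring. It thought that this would stabilise the closed reactant, and that the methyl group should act in the same sense but more weakly. In the forecaster's view this conjugation would be largely gone in the open product, so the barrier should be raised. The forecaster argued that a bond between two carbonyl carbons should be inherently weak, so the intrinsic part of the barrier would stay moderate. For the breaking bond it expected a distance stretched beyond a single bond but short of full separation, since the twisting of the two carbonyl groups would have to be advanced before the cumulated units could form. The forecaster judged that the geometric change would be continuous, and it guessed a central transition state.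

Now the calculation, geometry before energy. The path runs in one stage. The optimised structures have C1-C9 at 1.57 Å at the reactant end of the path and C1-C9 at 2.25 Å at the transition state. On this distance, the forecast of 2.10 Å for C1-C9 was 0.15 Å too short, which counts as a hit.

The energy needs its convention: barriers are counted from the minimum at the reactant end of the path; unless something else is named they are given in electronic energy, in the gas phase, at ωB97M-V/def2-TZVP//B3LYP-D3(BJ)/def2-SVP. The climb to the saddle point comes out as a barrier of 42.5 kcal/mol in electronic energy above the minimum at the reactant end of the path at ωB97M-V/def2-TZVP//B3LYP-D3(BJ)/def2-SVP in the gas phase. The blind forecast of 36.0 kcal/mol for the barrier in electronic energy above the minimum at the reactant end of the path at ωB97M-V/def2-TZVP//B3LYP-D3(BJ)/def2-SVP in the gas phase was 6.5 kcal/mol too low. The ring opening as a whole has a 27.0 kcal/mol reaction energy in electronic energy between the minima at the two ends of the path at ωB97M-V/def2-TZVP//B3LYP-D3(BJ)/def2-SVP in the gas phase.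

What remains is the place of the saddle point on the path, and that is asked of the bond orders; bond orders are Wiberg bond orders in the IAO basis and charges are IAO charges, at B3LYP-D3(BJ)/def2-SVP. The ring of four reacting atoms shows a bond order of 0.24 for C1-C9 at the transition state, and C1-C9 has made 75% of its change in bond order. Among the three ring bonds that stay, the computed values are a bond order of 1.33 for C1-C7, a bond order of 1.12 for C7-C5 and a bond order of 1.44 for C9-C5. As for the position, the blind forecast that the transition state would be central does not hold: the transition state is late.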